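`COC(=O)c1ccc([C@@H](C)[CH:4]=[O+:2][BH3-:6])cc1`

H6-C4 is the bond to make and B6-H6 the bond to break in `COC(=O)c1ccc([C@@H](C)[CH:4]=[O+:2][BH3-:6])cc1>>COC(=O)c1ccc([C@@H](C)[CH2:4][O:2][BH2:6])cc1`. As drawn, from left to right, this step is a hydride shift from boron to carbon in the Lewis adduct of a borane and a carbonyl compound.

The reactant is a single molecule in which the carbonyl oxygen O2 is bonded to the boron B6. As drawn, O2 carries a formal plus charge and B6 a formal minus charge, and the molecule as a whole is neutral. B6 bears three hydrogens. H6 is one of them, and the other two keep their bonds to boron throughout. C4 is the carbonyl carbon. It has a double bond to O2, one hydrogen and one carbon neighbour: this is an aldehyde carbon. That neighbour is a stereocentre bearing a hydrogen, a methyl group and a benzene ring, and it is drawn with the same arrangement on both sides. The six-membered ring carries this side chain and a methyl ester group at opposite positions, with the ester's carbonyl carbon bonded directly to the ring. Neither the ring nor the ester group has a bond that changes.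

Between the two structures, H6 passes from B6 to C4: B6-H6 breaks, H6-C4 forms, and C4-O2 drops to a single bond. B6-O2 is drawn as a single bond on both sides. In the product `[BH2:6][O:2][CH2:4][C@H](C)c1ccc(C(=O)OC)cc1`, C4 bears two hydrogens, O2 is neutral with single bonds to C4 and B6, and B6 is neutral with two hydrogens.

Both barriers are electronic energies in the gas phase, counted from the reactant at its lowest located minimum, on geometries from B3LYP-D3(BJ)/def2-SVP. This step's barrier is 17.2 kcal/mol at B3LYP/def2-SVP and 16.5 kcal/mol at B3LYP-D3(BJ)/def2-SVP: it moves by -0.7 kcal/mol. That move has a median of -1.0 kcal/mol in its class (120 steps computed alike) and runs from -1.9 kcal/mol to -0.5 kcal/mol in eight of ten: this step lies inside that span. The barrier at B3LYP/def2-SVP with the class's median added came within 0.9 kcal/mol of the barrier at B3LYP-D3(BJ)/def2-SVP in eight of ten or more of these steps: allow for as much on a next step of the class. For this step the sum is 16.2 kcal/mol and the barrier at B3LYP-D3(BJ)/def2-SVP 16.5 kcal/mol: 0.3 kcal/mol apart, within the allowance; without the median added the miss is 0.7 kcal/mol; this step is one of the 120 steps counted.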